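Which atoms take part when `C[C:7]([CH3:8])=[CH:2]N/[CH:9]=[CH:1]\O` turns into `[CH2:8]=[C:7](C)[CH:2]1N[CH:9]1[CH2:1]O`? At the saddle point the reacting atoms form a ring of six: C1, C9, C2, C7, C8 and the hydrogen H8. With labels the step reads `C[C:7](=[CH:2]N/[CH:9]=[CH:1]\O)[CH3:8]>>C[C:7]([CH:2]1N[CH:9]1[CH2:1]O)=[CH2:8]`.

What has to happen around that ring? H8 starts on the methyl carbon C8. The C8-H8 bond breaks and the C1-H8 bond forms, so the hydrogen ends on the carbon that bears the hydroxyl group. C2 and C9 both hang on the same nitrogen, and the C2-C9 bond forms, so a three-membered ring of two carbons and one nitrogen closes in the product. The remaining bonds adjust as drawn: C8-C7 rises to a double bond, C7-C2 drops to a single bond, C1-C9 drops to a single bond.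

Before any energy is quoted, a sceptic asks what it refers to. The convention is this: the level is B3LYP-D3(BJ)/def2-SVP in the gas phase and the energies are given in electronic energy, unless something else is named; a barrier is counted from the minimum at the reactant end of the path.

How high is the climb at the level that found the geometries? The calculation gives a 55.2 kcal/mol barrier in electronic energy above the minimum at the reactant end of the path at B3LYP-D3(BJ)/def2-SVP in the gas phase.

A barrier is always a barrier at some level. What do the other levels give as single points on these stationary points? Take the same functional stripped of its dispersion term. There the calculation gives a 57.8 kcal/mol barrier in electronic energy above the minimum at the reactant end of the path at B3LYP/def2-SVP//B3LYP-D3(BJ)/def2-SVP in the gas phase. Next comes the other functional with its own basis set, for which the calculation gives a 54.9 kcal/mol barrier in electronic energy above the minimum at the reactant end of the path at M06-2X/def2-TZVP//B3LYP-D3(BJ)/def2-SVP in the gas phase.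

And where does the path end, relative to its start? At the geometry's own level the calculation gives a reaction energy of 18.5 kcal/mol in electronic energy between the minima at the two ends of the path at B3LYP-D3(BJ)/def2-SVP in the gas phase. For the functional stripped of its dispersion term it gives a reaction energy of 21.1 kcal/mol in electronic energy between the minima at the two ends of the path at B3LYP/def2-SVP//B3LYP-D3(BJ)/def2-SVP in the gas phase. The third level yields a reaction energy of 12.1 kcal/mol in electronic energy between the minima at the two ends of the path at M06-2X/def2-TZVP//B3LYP-D3(BJ)/def2-SVP in the gas phase.

Now the shifts of the barrier against the geometry's own level. What is the share of the dispersion term? According to the calculation, at B3LYP-D3(BJ)/def2-SVP, in electronic energy, the D3(BJ) dispersion term lowers the barrier, counted from the minimum at the reactant end of the path, by 2.6 kcal/mol. What does the change of functional and basis set do? According to the calculation, going from B3LYP-D3(BJ)/def2-SVP to M06-2X/def2-TZVP//B3LYP-D3(BJ)/def2-SVP, in electronic energy in the gas phase, moves the barrier, counted from the minimum at the reactant end of the path, by 0.2 kcal/mol, which counts as about the same.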